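`CC/[N:7]=[C:4](\C)[N:3](C)[C:6](C)=O`

In this step C6-N7 forms and C6-N3 breaks, as the drawing has it: `CC/[N:7]=[C:4](\C)[N:3](C)[C:6](C)=O>>CC[N:7](/[C:4](C)=[N:3]/C)[C:6](C)=O`. As drawn, from left to right, this step is a 1,3-shift of an acyl group between the two nitrogens of an amidine. In the reactant, C4 is the amidine carbon: it bears a methyl group, a double bond to N7 and a single bond to N3. N7 carries an ethyl group. N3 carries a methyl group and an acetyl group, which gives it three carbon neighbours, and C6 is the carbonyl carbon of that acetyl group, with an oxygen and a methyl group on it. C6 passes from N3 to N7. N3-C4 rises to a double bond, and C4-N7 drops to a single bond. The product is an amidine too, in which N7 bears the ethyl group, the acetyl group and C4, and N3 has a methyl group as its one substituent beyond C4. The geometries are those optimised in the gas phase, and a solvent model enters by single-point energies on them; the level is B3LYP-D3(BJ)/def2-SVP throughout, and the kind of energy is electronic; the zero of every barrier is the reactant at its lowest located minimum. The barrier of this step is 30.3 kcal/mol in the gas phase, 26.3 kcal/mol in a conductor-like polarizable continuum model of acetonitrile: a change of -4.0 kcal/mol. In the class as counted, 86 steps, the shifts centre on a median of -2.1 kcal/mol, with eight of ten inside -3.8 kcal/mol to -0.8 kcal/mol; this step belongs to those counted and lies below that span. When a further step of the class is taken up, the barrier in the gas phase less 2.1 kcal/mol serves as the estimate of the one in the conductor-like model of acetonitrile; the margin on that is 1.7 kcal/mol, the farthest that the span runs from its median; such a margin leaves the continuum model's own error aside; at 1.7 kcal/mol the margin is over half of the median's 2.1 kcal/mol: the rule says which way the barrier shifts rather than how far. For the step at hand, 30.3 kcal/mol less 2.1 kcal/mol gives 28.2 kcal/mol; the calculation in the conductor-like model of acetonitrile gives 26.3 kcal/mol, and that leaves 1.9 kcal/mol, outside the margin; the barrier in the gas phase, left as it is, lies 4.0 kcal/mol from the value computed in the conductor-like model of acetonitrile.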